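How high is the climb that closes this ring, and what do the two new bonds look like at the top of it? Start with the drawing: `[CH2:4]=[NH+:8][CH2-:9].COC(=O)O[CH:7]=[C:1](C)C>>COC(=O)O[C@@H:7]1[CH2:4][NH:8][CH2:9][C:1]1(C)C`. The step drawn here, read from left to right, is a 1,3-dipolar cycloaddition of an azomethine ylide to an alkene. Partner A is `[CH2:4]=[NH+:8][CH2-:9]`, which bears C4, N8 and C9, and partner B is `COC(=O)O[CH:7]=[C:1](C)C`, which bears C1 and C7.

Read the structures with me. In partner A, N8 stands in the middle, with a methylene end on either side: C4, joined to it by a double bond, and C9, joined by a single bond. N8 carries a hydrogen and a formal positive charge, and C9 carries a formal negative charge. In partner B, C7 and C1 share the double bond. C7 carries one hydrogen and the methoxycarbonyloxy group, attached through oxygen, and C1 carries two methyl groups.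

What has to happen? Two bonds form: C4 joins C7, and C9 joins C1. C4-N8 drops to a single bond, and C7-C1 drops to a single bond. The product is a five-membered ring with a neutral nitrogen.

That leaves questions open. Do both new bonds form in one stage? C7 and C1 carry different groups, so ask this too: does one new bond run ahead of the other? And which partner gives electrons?

Go to the saddle point. The reacting atoms there form a ring of five atoms, and the shape is endo. The optimised structure has C4-C7 at 2.48 Å and C9-C1 at 2.51 Å at the transition state. In the finished ring you meet C4-C7 at 1.55 Å at the product end of the path and C9-C1 at 1.57 Å.

Now turn to bond orders. The bond orders are of Wiberg's kind, in the IAO basis and the charges are IAO charges, at B3LYP-D3(BJ)/def2-SVP. The saddle point has a C4-C7 bond order of 0.24 at the transition state and a C9-C1 bond order of 0.23. At the transition state, C4-C7 and C9-C1 are about equally far along, and the two forming bonds have made 24% of their change in bond order on average at the transition state. This is an early transition state.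

What about the bonds already in place? Here you find a C4-N8 bond order of 1.36 at the transition state, an N8-C9 bond order of 1.37 and a C7-C1 bond order of 1.60.

And along the whole path? The path runs in one stage, and along the path C4-C7 and C9-C1 change together.

Which partner gives electrons, then? Partner A has given up 0.14 e of charge at the transition state, and partner B has taken up 0.14 e of charge at the transition state. Look at the frontier orbitals as well: the gap from the HOMO of partner B to the LUMO of partner A at B3LYP-D3(BJ)/def2-SVP, 6.4 eV, is larger than the gap from the HOMO of partner A to the LUMO of partner B at B3LYP-D3(BJ)/def2-SVP, 4.6 eV.

Now for the climb. Unless something else is named, an energy here is an electronic energy at ωB97M-V/def2-TZVP on geometries from B3LYP-D3(BJ)/def2-SVP in the gas phase and a barrier is counted from the complex of the two partners. How high is it? The calculation gives a 13.4 kcal/mol barrier above the complex of the two partners, in electronic energy at ωB97M-V/def2-TZVP//B3LYP-D3(BJ)/def2-SVP in the gas phase. And where does the step end? The computed path closes with a reaction energy of -61.0 kcal/mol between the minima at the two ends of the path, in electronic energy at ωB97M-V/def2-TZVP//B3LYP-D3(BJ)/def2-SVP in the gas phase.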